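`COC[C:6]#[N+:8][CH2-:3].Fc1cc(F)cc([C:4]#[N:1])c1`

Both reactions start from the same molecule, `COC[C:6]#[N+:8][CH2-:3]`, a three-atom chain that runs from the methylene end C3 through N8 to C6, with a methoxymethyl group on C6. Its partner in both cases brings a cyano group, with C4 triple-bonded to N1. The reaction as drawn for one of the two partners is `COC[C:6]#[N+:8][CH2-:3].Fc1cc(F)cc([C:4]#[N:1])c1>>COC[C:6]1=[N:8][CH2:3][N:1]=[C:4]1c1cc(F)cc(F)c1`. Two bonds form in both cases: C6-C4 and C3-N1. The product, `COC[C:6]1=[N:8][CH2:3][N:1]=[C:4]1c1cc(F)cc(F)c1`, has a five-membered ring. In both products the ring atoms run C6, N8, C3, N1, C4.

One thing changes: the group on C4. One partner is `[N:1]#[C:4]c1cc(F)cc(F)c1`, which gives the 3,5-difluorophenyl member, and the other is `[N:1]#[C:4]C(F)(F)F`, which gives the trifluoromethyl member. That group sits directly on C4, an atom that gains a bond, and one atom away from N1, the other end of the cyano group, which gains a bond as well.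

Anyone planning with this pair has three questions. What does swapping the group do to the barrier? How far has each new bond come at the transition state? Where does each reaction end?

For the energies, unless something else is named, an energy here is an electronic energy at ωB97M-V/def2-TZVP on geometries from B3LYP-D3(BJ)/def2-SVP in the gas phase and a barrier is counted from the separated molecules. On the barrier, going from the trifluoromethyl member to the 3,5-difluorophenyl member raises the barrier in electronic energy above the separated molecules at ωB97M-V/def2-TZVP//B3LYP-D3(BJ)/def2-SVP in the gas phase by 9.0 kcal/mol, from -1.4 kcal/mol to 7.6 kcal/mol.

Now the two transition states, each member in turn. For the bonds and charges there, the charges are IAO charges and the bond orders are of Wiberg's kind, in the IAO basis, at B3LYP-D3(BJ)/def2-SVP. On where they stand along the path, the transition state is early in both members.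

Start at the atom that carries the changed group, with the new bond C6-C4. C6-C4 has covered 22% of the way to its product bond order at the transition state of the trifluoromethyl member, and C6-C4 has covered 27% of the way to its product bond order at the transition state of the 3,5-difluorophenyl member. What charge sits on that carbon? The charge on C4 at the transition state of the trifluoromethyl member, 0.03 e, is more negative than that at the transition state of the 3,5-difluorophenyl member, 0.09 e. And at C6, the other end of this bond? The charge on C6 at the transition state of the trifluoromethyl member, 0.01 e, and that at the transition state of the 3,5-difluorophenyl member, 0.00 e, are about the same.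

The bond to ask about next is C3-N1, at the other end of the cyano group. How far has it come? The share of its change in bond order that C3-N1 has made at the transition state of the 3,5-difluorophenyl member, 21%, is larger than that at the transition state of the trifluoromethyl member, 12%. What about its nitrogen? The charge on N1 at the transition state of the 3,5-difluorophenyl member, -0.30 e, is more negative than that at the transition state of the trifluoromethyl member, -0.27 e.

That leaves the end of the path, with the five-membered ring closed and both new bonds in place. Where does each reaction finish? The reaction energy in electronic energy between the separate, relaxed molecules of the two sides at ωB97M-V/def2-TZVP//B3LYP-D3(BJ)/def2-SVP in the gas phase for the 3,5-difluorophenyl member, -66.4 kcal/mol, is higher than that for the trifluoromethyl member, -73.7 kcal/mol.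

One more comparison of the two barriers remains: the barrier in electronic energy above the separated molecules at B3LYP-D3(BJ)/def2-SVP in the gas phase for the trifluoromethyl member, -5.2 kcal/mol, is lower than that for the 3,5-difluorophenyl member, 4.9 kcal/mol.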